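`C/[N+:4]([CH2-:7])=[CH:6]\C.CC(C)[C:1]#[CH:5]`

How do these two molecules join into a ring, and where on the way does the barrier stand?

Start with the ring of five atoms in which the bonds change: C7, N4 and C6 belong to one molecule, C1 and C5 to the other. Here is the reaction as drawn: `C/[N+:4]([CH2-:7])=[CH:6]\C.CC(C)[C:1]#[CH:5]>>CC(C)[C:1]1=[CH:5][C@@H:6](C)[N:4](C)[CH2:7]1`. As drawn, from left to right, this step is a 1,3-dipolar cycloaddition of an azomethine ylide to an alkyne.

Read the left side atom by atom. In `[CH2-:7]/[N+:4](C)=[CH:6]/C`, N4 carries a formal positive charge and a methyl group; it is double-bonded to C6, which bears a second methyl group, and single-bonded to C7, a methylene end with a formal negative charge. In `[CH:5]#[C:1]C(C)C`, C1 bears the isopropyl group and is triple-bonded to C5, which carries one hydrogen. Now the right side, `CC(C)[C:1]1=[CH:5][C@@H:6](C)[N:4](C)[CH2:7]1`. There C1 and C5 share a double bond, N4 is single-bonded to both C6 and C7, C6 is a stereocentre with its hydrogen and methyl group, and the formal charges are gone. Two bonds form, C6-C5 and C7-C1, and they close the ring.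

Three things are open: where the transition state lies, how far the forming bonds have come there, and in what order they change. To compare heights along the path, unless the sentence names something else, read every energy as electronic energy at B3LYP-D3(BJ)/def2-SVP in the gas phase and every barrier as measured from the complex of the two partners. For the bonds, by bond order is meant the Wiberg bond order in the IAO basis, by charge the IAO charge.

Where in the stretch does the transition state lie? The transition state comes at 24% of the stretch of the path in which the bonds change. Look at C6-C5 and C7-C1 there: at 24% of the stretch of the path in which the bonds change, the electronic energy at B3LYP-D3(BJ)/def2-SVP in the gas phase is 2.2 kcal/mol above the complex of the two partners, with C6-C5 at 2.54 Å (bond order 0.17), C7-C1 at 2.59 Å (0.17). For this saddle point the calculation gives a barrier that comes to 2.2 kcal/mol above the complex of the two partners, in electronic energy at B3LYP-D3(BJ)/def2-SVP in the gas phase. Beside it stands a barrier that comes to 3.1 kcal/mol above the complex of the two partners, in electronic energy at ωB97M-V/def2-TZVP//B3LYP-D3(BJ)/def2-SVP in the gas phase.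

How far have the two forming bonds come at the transition state? Early or late is judged here by the bond orders: on average the two forming bonds have come 16% of their way at the transition state (early under 40%, late over 60%), which makes it early; the place on the way, in per cent of the stretch, is a second measure. And which of C6-C5 and C7-C1 stands further on there? At the transition state, C7-C1 and C6-C5 are about equally far along.

Then look again at C6-C5 and C7-C1: at 76% of the stretch of the path in which the bonds change, the electronic energy at B3LYP-D3(BJ)/def2-SVP in the gas phase is 32.7 kcal/mol below the complex of the two partners, with C6-C5 at 1.93 Å (bond order 0.79), C7-C1 at 1.89 Å (0.80). The point at 76% of that stretch is not the path's end: its energy stands 45.1 kcal/mol above the minimum at the product end of the path. The step as a whole has a reaction energy of -77.8 kcal/mol between the minima at the two ends of the path, in electronic energy at B3LYP-D3(BJ)/def2-SVP in the gas phase.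

And do C6-C5 and C7-C1 change together or one after the other? Along the path C6-C5 and C7-C1 change together. C6-C5 is half changed at 52% of the stretch of the path in which the bonds change, and C7-C1 is half changed at 52% of that stretch.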